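As drawn, `O=C1CC[N+:6](=[CH2:7])[N-:4]1.C/[CH:3]=[CH:2]\[N+](=O)[O-]>>C[C@H:3]1[N:4]2C(=O)CC[N:6]2[CH2:7][C@H:2]1[N+](=O)[O-]` places a nitro group on C2 and a methyl group on C3, while the methylene end C7 sits on N6 and N4 stands next to the ring carbonyl group. As drawn, from left to right, this step is a 1,3-dipolar cycloaddition of an azomethine imine to an alkene. The new bonds are C7-C2 and N4-C3. C7-N6 drops to a single bond, and C2-C3 drops to a single bond. The product consists of two five-membered rings fused across the nitrogen-nitrogen bond.

From the structures alone, a forecaster pictured the dipole acting as a donor toward an acceptor alkene. The forecaster reasoned that the nitro group should pull density strongly and leave C3 as the electrophilic position. It expected the nitro group to lower the barrier relative to an unsubstituted alkene. The methyl group on C3 would add a penalty at the nitrogen end. For the reaction energy, the forecaster reasoned that two pi bonds would become two sigma bonds. It thought the charge separation of the dipole would be quenched. Closing a new ring should add to that gain.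

Turning to the height of the saddle point, here the level is ωB97M-V/def2-TZVP//B3LYP-D3(BJ)/def2-SVP in the gas phase, energies are told in electronic energy and a barrier is measured from the separated molecules, save where something else is named. The calculation finds a barrier of 3.8 kcal/mol in electronic energy above the separated molecules at ωB97M-V/def2-TZVP//B3LYP-D3(BJ)/def2-SVP in the gas phase. The blind forecast of 11.0 kcal/mol for the barrier in electronic energy above the separated molecules at ωB97M-V/def2-TZVP//B3LYP-D3(BJ)/def2-SVP in the gas phase came out 7.2 kcal/mol too high.

That figure is only one way of quoting the same saddle point. Zero-point energy is the next term, and with it the step has a barrier of 5.6 kcal/mol in electronic energy with zero-point energy above the separated molecules at ωB97M-V/def2-TZVP//B3LYP-D3(BJ)/def2-SVP in the gas phase. The enthalpy of activation is the difference in enthalpy between the saddle point and the separated molecules: the electronic energy plus the zero-point and thermal energy plus the pressure-volume term. The step then shows a barrier of 4.9 kcal/mol in enthalpy above the separated molecules at ωB97M-V/def2-TZVP//B3LYP-D3(BJ)/def2-SVP in the gas phase. Free energy gives a barrier of 19.8 kcal/mol in free energy (harmonic, 1 atm) above the separated molecules at ωB97M-V/def2-TZVP//B3LYP-D3(BJ)/def2-SVP in the gas phase. The treatment of the low modes brings a barrier of 19.7 kcal/mol in free energy (low modes after Grimme, 1 atm) above the separated molecules at ωB97M-V/def2-TZVP//B3LYP-D3(BJ)/def2-SVP in the gas phase. The standard state is the last choice on this path. It appears in a barrier of 17.9 kcal/mol in free energy (harmonic, 1 M) above the separated molecules at ωB97M-V/def2-TZVP//B3LYP-D3(BJ)/def2-SVP in the gas phase and in a barrier of 17.8 kcal/mol in free energy (low modes after Grimme, 1 M) above the separated molecules at ωB97M-V/def2-TZVP//B3LYP-D3(BJ)/def2-SVP in the gas phase.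

The step leads on to its product. The path yields a -26.8 kcal/mol reaction energy in electronic energy between the minima at the two ends of the path at B3LYP-D3(BJ)/def2-SVP in the gas phase. The calculation reaches a -32.0 kcal/mol reaction energy in electronic energy between the minima at the two ends of the path at ωB97M-V/def2-TZVP//B3LYP-D3(BJ)/def2-SVP in the gas phase. The step delivers a -46.0 kcal/mol reaction energy in electronic energy between the separate, relaxed molecules of the two sides at ωB97M-V/def2-TZVP//B3LYP-D3(BJ)/def2-SVP in the gas phase. The blind forecast of -40.0 kcal/mol for the reaction energy in electronic energy between the separate, relaxed molecules of the two sides at ωB97M-V/def2-TZVP//B3LYP-D3(BJ)/def2-SVP in the gas phase came out 6.0 kcal/mol too high.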